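`O=C1CC[N+:9](=[CH2:7])[N-:4]1.CC(=O)[C:1](C)=[CH2:6]>>CC(=O)[C@@:1]1(C)[CH2:7][N:9]2CCC(=O)[N:4]2[CH2:6]1`

`O=C1CC[N+:9](=[CH2:7])[N-:4]1.CS(=O)(=O)[C:1](C)=[CH2:6]>>CS(=O)(=O)[C@@:1]1(C)[CH2:7][N:9]2CCC(=O)[N:4]2[CH2:6]1`

Taken from left to right as drawn, each of the two reactions is a 1,3-dipolar cycloaddition of an azomethine imine to an alkene.

One group is changed between the two structures: the acetyl member carries an acetyl group on C1, and the methylsulfonyl member carries a methylsulfonyl group on that atom. The acetyl group is bonded to C1 through its carbonyl carbon, the methylsulfonyl group through its sulfur. On the left-hand side of each reaction stand two separate molecules. One is the azomethine imine, a five-membered ring with a ring carbonyl: N9 carries the positive charge and a double bond to the methylene end C7, and N4, next to N9, carries the negative charge. The other is the alkene, with C1 doubly bonded to the methylene carbon C6 and carrying a methyl group beside the changed group. On the right-hand side of each reaction stands one molecule, with both formal charges gone. C7-C1 forms and N4-C6 forms, and the atoms C1, C7, N9, N4 and C6 close a new five-membered ring, fused to the old one at the nitrogen-nitrogen bond. C7-N9 drops to a single bond, and C1-C6 drops to a single bond. The changed group stands directly on C1 on both sides, on an atom whose bonds change.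

Lower means further towards the negative; at 1.0 kcal/mol or less apart, two reaction energies are too close to call; only the kind of energy changes; level and medium stay B3LYP-D3(BJ)/def2-SVP and the gas phase; right-hand side less left-hand side, taken between the separate, relaxed molecules of the two sides: that is either member's reaction energy; structures are not part of the comparison: reactants and products are those of B3LYP-D3(BJ)/def2-SVP, and so are the harmonic frequencies; in the free energies the temperature is 298.15 K and each molecule is an ideal gas at 1 atm; two molecules end as one in both reactions: translation and rotation are given up for vibration, a loss of entropy that the free energy counts and the electronic energy does not.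

In electronic energy, -39.1 kcal/mol is computed as the reaction energy of the acetyl member, -47.8 kcal/mol as that of the methylsulfonyl member: the methylsulfonyl member is lower in reaction energy by 8.7 kcal/mol.

The reaction energies in free energy are -19.3 kcal/mol (the acetyl member) and -27.2 kcal/mol (the methylsulfonyl member); the difference comes to 7.9 kcal/mol, and the lower value belongs to the methylsulfonyl member.

The difference, the methylsulfonyl member's reaction energy less the acetyl member's, is itself a reaction energy: that of a formal exchange, the methylsulfonyl member's reaction run forwards and the acetyl member's run backwards.

The acetyl member's reaction energy shifts by +19.8 kcal/mol between electronic energy and free energy; the methylsulfonyl member's shifts by +20.6 kcal/mol; the difference reads -8.7 kcal/mol in electronic energy and -7.9 kcal/mol in free energy and so changes by 0.8 kcal/mol.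

From 303 reactions of this class 288 pairs were formed and counted: the median shift of a reaction energy is 18.9 kcal/mol in size, the median change of a difference 0.5 kcal/mol; eight in ten differences change by 0.9 kcal/mol or less; of 200 pairs with a lower member in electronic energy, that member is still the lower in free energy in 175, the other one in none, and the call is too close in 25; this pair was itself counted for the class.

Looking ahead to the next pair of this class, take the difference as it stands in electronic energy and use that value in free energy: eight pairs out of ten stay within 0.9 kcal/mol; in 175 of the 200 ranked pairs the lower member stays the same; for a single reaction energy the median shift is 18.9 kcal/mol: at least twice a difference's 0.5 kcal/mol; the 0.9 kcal/mol reflects how the differences scatter, not how accurate the harmonic treatment is.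

This pair: a change of 0.8 kcal/mol in the difference, within the 0.9 kcal/mol that covers eight pairs in ten; the ranking is the same both times: the methylsulfonyl member lies lower in electronic energy and in free energy.

How often such an estimate holds was counted on some computed cases of the class; for further cases it may hold less often.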